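Two bonds have to form in `CC(=O)[C:8]#[N+:9][N-:6]C.CC/[CH:3]=[N:7]/C>>CC[C@@H:3]1[N:6](C)[N:9]=[C:8](C(C)=O)[N:7]1C`, C8-N7 and N6-C3, and no bond breaks as drawn. C8 carries the acetyl group and N6 a methyl group; across from them, C3 carries the ethyl group and N7 a methyl group. N6 is drawn with a formal negative charge and N9 with a formal positive charge, and the product carries neither. N7-C3 drops to a single bond, and C8-N9, drawn triple in the reactant, stands double in the product. The new ring holds five atoms: C3, N6, N9, C8 and N7.

As drawn, from left to right, this step is a 1,3-dipolar cycloaddition of a nitrile imine to an imine.

How high is the barrier of this step? Does one saddle point carry one number, or does the number change with the kind of energy quoted? And where does the path end?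

Unless something else is named, an energy here is an electronic energy at ωB97M-V/def2-TZVP on geometries from B3LYP-D3(BJ)/def2-SVP in the gas phase and a barrier is counted from the separated molecules. In the calculation, the saddle point carries a 2.7 kcal/mol barrier above the separated molecules, in electronic energy at ωB97M-V/def2-TZVP//B3LYP-D3(BJ)/def2-SVP in the gas phase. Zero-point energy is the next term to bring in, and the saddle point then carries a 3.5 kcal/mol barrier above the separated molecules, in electronic energy with zero-point energy at ωB97M-V/def2-TZVP//B3LYP-D3(BJ)/def2-SVP in the gas phase. As a shift, at B3LYP-D3(BJ)/def2-SVP in the gas phase, electronic energy with zero-point energy in place of electronic energy moves the barrier, counted from the separated molecules, by 0.8 kcal/mol: the two values count as about the same. Enthalpy comes next, with a 3.4 kcal/mol barrier above the separated molecules, in enthalpy at ωB97M-V/def2-TZVP//B3LYP-D3(BJ)/def2-SVP in the gas phase. Expressed the same way, at B3LYP-D3(BJ)/def2-SVP in the gas phase, enthalpy in place of electronic energy moves the barrier, counted from the separated molecules, by 0.7 kcal/mol: the two values count as about the same.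

Free energy is the following kind, and here the saddle point carries a 14.5 kcal/mol barrier above the separated molecules, in free energy (harmonic, 1 atm) at ωB97M-V/def2-TZVP//B3LYP-D3(BJ)/def2-SVP in the gas phase. Seen as a shift, at B3LYP-D3(BJ)/def2-SVP in the gas phase, free energy (harmonic, 1 atm) in place of electronic energy raises the barrier, counted from the separated molecules, by 11.8 kcal/mol.

The treatment of low modes after Grimme gives each vibration an entropy between that of a harmonic oscillator and that of a free rotor, closer to the rotor the softer the vibration, while zero-point energy and enthalpy stay harmonic. With that treatment the saddle point carries a 16.2 kcal/mol barrier above the separated molecules, in free energy (low modes after Grimme, 1 atm) at ωB97M-V/def2-TZVP//B3LYP-D3(BJ)/def2-SVP in the gas phase.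

The standard state is the remaining choice. Changing it, the calculation arrives at a 12.6 kcal/mol barrier above the separated molecules, in free energy (harmonic, 1 M) at ωB97M-V/def2-TZVP//B3LYP-D3(BJ)/def2-SVP in the gas phase. The same change, with the low modes treated as just described, leads to a 14.3 kcal/mol barrier above the separated molecules, in free energy (low modes after Grimme, 1 M) at ωB97M-V/def2-TZVP//B3LYP-D3(BJ)/def2-SVP in the gas phase.

The step ends in a -51.9 kcal/mol reaction energy between the minima at the two ends of the path, in electronic energy at ωB97M-V/def2-TZVP//B3LYP-D3(BJ)/def2-SVP in the gas phase. The same path carries a -46.3 kcal/mol reaction energy between the minima at the two ends of the path, in electronic energy at B3LYP-D3(BJ)/def2-SVP in the gas phase.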